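`C[Si](C)(C)O[C:10]1=[CH:3][CH2:5][CH:4]=[C:9](C)[CH2:11]1`

Read off the drawing: C10 carries the trimethylsilyloxy group and C9 carries the methyl group. C11 sits between those two substituted carbons, with H11 on it. C5 sits across the ring from C11, has C3 and C4 as neighbours, holds H5 and bears no substituent besides its hydrogens. C10-C3 and C4-C9 are drawn as the two ring double bonds. The reaction as drawn: `C[Si](C)(C)O[C:10]1=[CH:3][CH2:5][CH:4]=[C:9](C)[CH2:11]1>>C[Si](C)(C)O[c:10]1[cH:3][cH:5][cH:4][c:9](C)[cH:11]1.[H][H]`. As drawn, from left to right, this step is a loss of dihydrogen from a cyclohexa-1,4-diene to an arene. H5-H11 forms, and H5-C5 and C11-H11 break.

What would one expect from the structures alone? The forecaster reasoned that the two carbon-hydrogen bonds would have to stretch before the ring could gain anything, and it judged that this stretching should set the barrier. The forecaster argued that positive charge building at C5 could be relayed through C3 onto the oxygen-bearing C10. The forecaster thought that the C11 end would offer no such relay to the oxygen. It reasoned that H5-C5 should therefore change before C11-H11. The transition state should be central, with both carbon-hydrogen bonds stretched and H5-H11 partly formed. The path should run in one stage, since stepwise loss of hydrogen atoms would cost far more.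

Conventions for these notes: barriers are counted from the minimum at the reactant end of the path; unless something else is named they are given in electronic energy, in the gas phase, at B3LYP-D3(BJ)/def2-SVP. Bond orders are Wiberg bond orders in the IAO basis.

Keep an eye on H5 and H11 on the climb: at 25% of the stretch of the path in which the bonds change the electronic energy at B3LYP-D3(BJ)/def2-SVP in the gas phase is 45.8 kcal/mol above the minimum at the reactant end of the path, with H5-H11 at 1.20 Å (bond order 0.25), H5-C5 at 1.41 Å (0.63), C11-H11 at 1.39 Å (0.63).

Where does the transition state lie? The transition state comes at 35% of the stretch of the path in which the bonds change. The blind forecast that the transition state would be central holds: judged by how far the bond changes have come, the transition state is central.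

How high is that point? The calculation gives a 48.7 kcal/mol barrier in electronic energy above the minimum at the reactant end of the path at B3LYP-D3(BJ)/def2-SVP in the gas phase. Right beside it stands a 52.7 kcal/mol barrier in electronic energy above the minimum at the reactant end of the path at ωB97M-V/def2-TZVP//B3LYP-D3(BJ)/def2-SVP in the gas phase. The blind forecast of 43.0 kcal/mol for the barrier in electronic energy above the minimum at the reactant end of the path at B3LYP-D3(BJ)/def2-SVP in the gas phase lies 5.7 kcal/mol under the calculated value.

Do H5-C5 and C11-H11 change together or one after the other? The blind forecast that H5-C5 would change before C11-H11 along the path does not hold: along the path H5-C5 and C11-H11 change together. At the transition state, H5-C5 and C11-H11 are about equally far along. For these two bonds in turn, H5-C5 reaches half of its change at 34% of the stretch of the path in which the bonds change, and C11-H11 reaches half of its change at 35% of that stretch.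

Now the shape of the whole path. The blind forecast that the path would run in one stage holds: along the path the bonds change in one stage.

Back to H5-H11 and the two ring carbons: at 94% of the stretch of the path in which the bonds change the electronic energy at B3LYP-D3(BJ)/def2-SVP in the gas phase is 23.8 kcal/mol above the minimum at the reactant end of the path, with H5-H11 at 0.77 Å (bond order 0.93), H5-C5 at 2.11 Å (0.05), C11-H11 at 2.08 Å (0.05). At 94% of that stretch the path is not yet at its end: the energy there lies 24.4 kcal/mol above the minimum at the product end of the path. The whole step carries a -0.6 kcal/mol reaction energy in electronic energy between the minima at the two ends of the path at B3LYP-D3(BJ)/def2-SVP in the gas phase.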